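The bonds at issue can be read from `COC(=O)[N:6]=[N+:9]=[N-:8].C[C:1]#[C:3]C1OCCO1>>COC(=O)[n:6]1[n:9][n:8][c:1](C)[c:3]1C1OCCO1`: N6-C3 forms, N8-C1 forms, and no bond is drawn as breaking. The azide `COC(=O)[N:6]=[N+:9]=[N-:8]` carries the ester group on N6, and N9 stands between N6 and N8. In the alkyne `C[C:1]#[C:3]C1OCCO1`, C1 bears a methyl group and C3 bears a saturated ring with two oxygen atoms. The product `COC(=O)n1nnc(C)c1C1OCCO1` contains a new five-membered ring of three nitrogen atoms and two carbon atoms. As drawn, from left to right, this step is a 1,3-dipolar cycloaddition of an azide to an alkyne.

The saddle point between these structures and the minima on both sides were optimised at B3LYP-D3(BJ)/def2-SVP, and every other level in this discussion is a single point on those same geometries. What is open here concerns the numbers alone. How high is the barrier at each level? How far apart do the levels place it? And what is the reaction energy at each of them? The discussion is confined to this one saddle point and offers no judgement on which level is right. The level is B3LYP-D3(BJ)/def2-SVP in the gas phase, the energies are given in electronic energy and a barrier is counted from the complex of the two partners, unless something else is named.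

The shifts come ahead of the barriers themselves, and three single points are to be set beside the geometry's own level. The opening one is B3LYP/6-31G(d). Set against B3LYP-D3(BJ)/def2-SVP, B3LYP/6-31G(d)//B3LYP-D3(BJ)/def2-SVP moves the barrier, counted from the complex of the two partners, by 0.1 kcal/mol: the two values count as about the same; both barriers are in electronic energy in the gas phase. The second single point comes next. Set against B3LYP-D3(BJ)/def2-SVP, M06-2X/6-311+G(d,p)//B3LYP-D3(BJ)/def2-SVP raises the barrier, counted from the complex of the two partners, by 5.8 kcal/mol; both barriers are in electronic energy in the gas phase. The third single point closes the set. Set against B3LYP-D3(BJ)/def2-SVP, ωB97X-D/def2-TZVP//B3LYP-D3(BJ)/def2-SVP raises the barrier, counted from the complex of the two partners, by 6.3 kcal/mol; both barriers are in electronic energy in the gas phase.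

The barriers themselves can now be taken in the same order. The starting value is a 21.6 kcal/mol barrier above the complex of the two partners, in electronic energy at B3LYP-D3(BJ)/def2-SVP in the gas phase. Computed on the same structures, the next entry is a 21.7 kcal/mol barrier above the complex of the two partners, in electronic energy at B3LYP/6-31G(d)//B3LYP-D3(BJ)/def2-SVP in the gas phase. The single point after that comes to a 27.4 kcal/mol barrier above the complex of the two partners, in electronic energy at M06-2X/6-311+G(d,p)//B3LYP-D3(BJ)/def2-SVP in the gas phase. The series closes with a 27.9 kcal/mol barrier above the complex of the two partners, in electronic energy at ωB97X-D/def2-TZVP//B3LYP-D3(BJ)/def2-SVP in the gas phase.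

Now the reaction energies, between the same minima and in the same order. On the optimised minima the calculation finds a reaction energy that comes to -58.1 kcal/mol between the minima at the two ends of the path, in electronic energy at B3LYP-D3(BJ)/def2-SVP in the gas phase. The opening single point carries a reaction energy that comes to -56.8 kcal/mol between the minima at the two ends of the path, in electronic energy at B3LYP/6-31G(d)//B3LYP-D3(BJ)/def2-SVP in the gas phase. Next stands a reaction energy that comes to -57.5 kcal/mol between the minima at the two ends of the path, in electronic energy at M06-2X/6-311+G(d,p)//B3LYP-D3(BJ)/def2-SVP in the gas phase. The series ends with a reaction energy that comes to -58.2 kcal/mol between the minima at the two ends of the path, in electronic energy at ωB97X-D/def2-TZVP//B3LYP-D3(BJ)/def2-SVP in the gas phase.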